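`COC(=O)[C:8]1=[CH:5][C@@H:3]2C[C@H](c3ccco3)[C@H:2]1[O:1][C:9]2=O`

Student: Which bonds are made and which are broken in this step, and how is its reaction energy corrected?

Tutor: Start with the bonds C3-C9 and C2-O1, and read them in the reaction as drawn: `COC(=O)[C:8]1=[CH:5][C@@H:3]2C[C@H](c3ccco3)[C@H:2]1[O:1][C:9]2=O>>COC(=O)[C:8]1=[CH:2][C@@H](c2ccco2)C[CH:3]=[CH:5]1.O=[C:9]=[O:1]`. As drawn, from left to right, this step is a retro-Diels-Alder loss of carbon dioxide from the bicyclic adduct of a 2-pyrone and an alkene. The reactant, `COC(=O)[C:8]1=[CH:5][C@@H:3]2C[C@H](c3ccco3)[C@H:2]1[O:1][C:9]2=O`, is a bridged lactone: a six-membered carbon ring spanned by a bridge of one oxygen and one carbonyl carbon. On the product side stand two molecules: `COC(=O)[C:8]1=[CH:2][C@@H](c2ccco2)C[CH:3]=[CH:5]1`, a six-membered carbon ring with two carbon-carbon double bonds, and `O=[C:9]=[O:1]`, carbon dioxide. Two drawn bonds break. C3-C9 breaks between the ring carbon C3 and the carbonyl carbon C9. C2-O1 breaks between the ring carbon C2 and the lactone oxygen O1. The bridge departs as one small molecule, made of C9, O1 and the carbonyl oxygen on C9. What is made on the product side are double bonds between atoms that are already joined. O1-C9 rises to a double bond. Inside the ring, C5-C8 drops to a single bond, while C3-C5 and C8-C2 each rises to a double bond. C8 carries the methyl ester group, and the ring carbon bonded to C2 carries a furan ring. C2 and C3 each bear one hydrogen, and both are drawn as stereocentres in the reactant and as alkene carbons in the ring product.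

In this class one molecule becomes two; the geometries, the harmonic frequencies and the energies all come from one level, B3LYP-D3(BJ)/def2-SVP in the gas phase; both reaction energies are taken between the separate, relaxed molecules of the two sides, the reactant side's energy being taken off the product side's. This step's reaction energy: -0.9 kcal/mol in electronic energy, -4.6 kcal/mol with zero-point energy; the correction is -3.7 kcal/mol. Splitting one molecule into two turns some vibrations into free motion; each vibration holds zero-point energy even at absolute zero, and the product side carries less of that energy. Across all classes, over 8,144 computed steps in which one molecule becomes two (none larger than 24 non-hydrogen atoms), the median correction is -3.8 kcal/mol, four in five from -5.0 kcal/mol to -2.4 kcal/mol; a step of an unknown class can go by this: take 3.8 kcal/mol off its electronic reaction energy, give or take 1.4 kcal/mol. Among 384 counted steps of this class the median correction is -3.6 kcal/mol; -3.8 kcal/mol to -3.1 kcal/mol holds four in five; this step lies inside that range. For a further step of the class: take 3.6 kcal/mol off its electronic reaction energy to obtain the one with zero-point energy; margin 0.5 kcal/mol, that range's farthest reach from its median; the two margins come from how far the corrections scatter; the error of the level itself is in neither. For this step the coarser estimate is -4.7 kcal/mol, the computed value -4.6 kcal/mol: 0.1 kcal/mol away, inside the coarser rule's margin of 1.4 kcal/mol. With the class known, -0.9 kcal/mol less 3.6 kcal/mol comes to -4.5 kcal/mol, which leaves 0.1 kcal/mol to the computed -4.6 kcal/mol, inside the class's margin of 0.5 kcal/mol; the two estimates are equally close.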